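We start from the ring of atoms in which the bonds change, and the reaction as drawn puts it on the board: `CC[N+:9](=[CH2:6])[O-:2].C/[CH:1]=[CH:5]/C1OCCO1>>CC[N:9]1[CH2:6][C@H:5](C2OCCO2)[C@@H:1](C)[O:2]1`. As drawn, from left to right, this step is a 1,3-dipolar cycloaddition of a nitrone to an alkene.

On the left, `[CH2:6]=[N+:9]([O-:2])CC` carries three of those atoms in a row: C6, a methylene end, then N9, which bears the ethyl group and the formal positive charge, then O2, with the formal negative charge. Our other partner, `C/[CH:1]=[CH:5]/C1OCCO1`, brings two more: C1 with its methyl group, and C5 with the ring that holds two oxygens. Two new bonds close the circle: C6-C5 forms, and O2-C1 forms. C5-C1, double on the left, drops to a single bond, and C6-N9 drops to a single bond as well. On the right, O2 is bonded to the carbon with the methyl group, and C6 to the carbon with the ring. At the saddle point the reacting atoms form a ring of five atoms, and the arrangement is exo.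

The saddle point and the minima on both sides are optimised at B3LYP-D3(BJ)/def2-SVP. Every other level we name is a single point on those geometries. How high is the barrier at the level of the optimisation? What do the single points give? And how far does each of them lie from that first number?

The setting, unless another is named: electronic energy, B3LYP-D3(BJ)/def2-SVP, the gas phase, with a barrier measured from the separated molecules. For the structures as optimised, the calculation gives a 3.7 kcal/mol barrier in electronic energy above the separated molecules at B3LYP-D3(BJ)/def2-SVP in the gas phase.

We take the other levels as their names line up: B3LYP/6-31G(d), M06-2X/6-31G(d), M06-2X/def2-TZVP. The first two of these share a basis set, and the last two share a functional. Our first single point returns an 11.9 kcal/mol barrier in electronic energy above the separated molecules at B3LYP/6-31G(d)//B3LYP-D3(BJ)/def2-SVP in the gas phase. The second yields a 5.7 kcal/mol barrier in electronic energy above the separated molecules at M06-2X/6-31G(d)//B3LYP-D3(BJ)/def2-SVP in the gas phase. The third brings a 10.0 kcal/mol barrier in electronic energy above the separated molecules at M06-2X/def2-TZVP//B3LYP-D3(BJ)/def2-SVP in the gas phase.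

Now we turn to the two ends of the path. The optimisation's own level has a -34.3 kcal/mol reaction energy in electronic energy between the separate, relaxed molecules of the two sides at B3LYP-D3(BJ)/def2-SVP in the gas phase. Our first single point returns a -27.8 kcal/mol reaction energy in electronic energy between the separate, relaxed molecules of the two sides at B3LYP/6-31G(d)//B3LYP-D3(BJ)/def2-SVP in the gas phase. The second yields a -43.8 kcal/mol reaction energy in electronic energy between the separate, relaxed molecules of the two sides at M06-2X/6-31G(d)//B3LYP-D3(BJ)/def2-SVP in the gas phase. The third brings a -35.6 kcal/mol reaction energy in electronic energy between the separate, relaxed molecules of the two sides at M06-2X/def2-TZVP//B3LYP-D3(BJ)/def2-SVP in the gas phase.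

Back to the barrier, and we set each single point against the level of the optimisation, in the same order. In electronic energy in the gas phase, the change from B3LYP-D3(BJ)/def2-SVP to B3LYP/6-31G(d)//B3LYP-D3(BJ)/def2-SVP raises the barrier, counted from the separated molecules, by 8.2 kcal/mol. For the second, in electronic energy in the gas phase, the change from B3LYP-D3(BJ)/def2-SVP to M06-2X/6-31G(d)//B3LYP-D3(BJ)/def2-SVP raises the barrier, counted from the separated molecules, by 2.0 kcal/mol. For the third, in electronic energy in the gas phase, the change from B3LYP-D3(BJ)/def2-SVP to M06-2X/def2-TZVP//B3LYP-D3(BJ)/def2-SVP raises the barrier, counted from the separated molecules, by 6.3 kcal/mol.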